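I start from the drawing: `C[B:7](C)[CH2:2][C:3](C1CC1)=[O:1]>>C[B:7](C)[O:1][C:3](C1CC1)=[CH2:2]`. B7 carries two methyl groups and is bonded to C2, a methylene carbon. C2 is joined to C3, the carbonyl carbon, and C3 also bears O1 and a cyclopropyl group. On the right, B7 sits on O1 and keeps both methyl groups, while C2 is a terminal methylene. The step drawn here, read from left to right, is a 1,3-shift of boron from carbon to oxygen in an alpha-boryl ketone.

Now I list the changes. B7-O1 forms. B7-C2 breaks. C2-C3 rises to a double bond. C3-O1 drops to a single bond. That settles the bonds, and I move on.

How high is the saddle point? Which number do I call the barrier? What happens to that number when I change the kind of energy? What happens when I change the level? I take these in turn, and I need a convention before I can begin. What follows is electronic energy at ωB97M-V/def2-TZVP on geometries from B3LYP-D3(BJ)/def2-SVP in the gas phase wherever nothing else is named, with each barrier counted from the reactant at its lowest located minimum.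

The calculation gives a barrier in electronic energy above the reactant at its lowest located minimum at ωB97M-V/def2-TZVP//B3LYP-D3(BJ)/def2-SVP in the gas phase that comes to 9.4 kcal/mol. That is my anchor.

I go one kind of energy along, to the zero-point term. Here I write down a barrier in electronic energy with zero-point energy above the reactant at its lowest located minimum at ωB97M-V/def2-TZVP//B3LYP-D3(BJ)/def2-SVP in the gas phase that comes to 9.0 kcal/mol. For the size of the step, going from electronic energy to electronic energy with zero-point energy at B3LYP-D3(BJ)/def2-SVP in the gas phase moves the barrier, counted from the reactant at its lowest located minimum, by 0.4 kcal/mol, which counts as about the same.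

Next comes the enthalpy. I note a barrier in enthalpy above the reactant at its lowest located minimum at ωB97M-V/def2-TZVP//B3LYP-D3(BJ)/def2-SVP in the gas phase that comes to 8.3 kcal/mol.

Now the free energy. The calculation places here a barrier in free energy (harmonic, 1 atm) above the reactant at its lowest located minimum at ωB97M-V/def2-TZVP//B3LYP-D3(BJ)/def2-SVP in the gas phase that comes to 11.2 kcal/mol. I check the shift as well: going from electronic energy to free energy (harmonic, 1 atm) at B3LYP-D3(BJ)/def2-SVP in the gas phase raises the barrier, counted from the reactant at its lowest located minimum, by 1.8 kcal/mol.

What about the low modes? I swap their treatment and get a barrier in free energy (low modes after Grimme, 1 atm) above the reactant at its lowest located minimum at ωB97M-V/def2-TZVP//B3LYP-D3(BJ)/def2-SVP in the gas phase that comes to 10.2 kcal/mol. Again I check the shift: going from electronic energy to free energy (low modes after Grimme, 1 atm) at B3LYP-D3(BJ)/def2-SVP in the gas phase moves the barrier, counted from the reactant at its lowest located minimum, by 0.8 kcal/mol, which counts as about the same.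

One choice remains among the kinds of energy. The standard state of a free energy for dissolved species is the fixed reference concentration to which each species is referred. I change to that reference and have a barrier in free energy (harmonic, 1 M) above the reactant at its lowest located minimum at ωB97M-V/def2-TZVP//B3LYP-D3(BJ)/def2-SVP in the gas phase that comes to 11.2 kcal/mol. With the low modes treated after Grimme, I have a barrier in free energy (low modes after Grimme, 1 M) above the reactant at its lowest located minimum at ωB97M-V/def2-TZVP//B3LYP-D3(BJ)/def2-SVP in the gas phase that comes to 10.2 kcal/mol. The shift for the harmonic case is next: going from electronic energy to free energy (harmonic, 1 M) at B3LYP-D3(BJ)/def2-SVP in the gas phase raises the barrier, counted from the reactant at its lowest located minimum, by 1.8 kcal/mol. I write the other case beside it: going from electronic energy to free energy (low modes after Grimme, 1 M) at B3LYP-D3(BJ)/def2-SVP in the gas phase moves the barrier, counted from the reactant at its lowest located minimum, by 0.8 kcal/mol, which counts as about the same.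

That closes the kinds of energy. Now I hold the geometries and change the level. Side by side, with the saddle point and the minima on both sides kept as optimised at B3LYP-D3(BJ)/def2-SVP, the barrier in electronic energy above the reactant at its lowest located minimum in the gas phase comes to 11.1 kcal/mol at B3LYP-D3(BJ)/def2-SVP, 9.0 kcal/mol at M06-2X/def2-TZVP, 11.2 kcal/mol at ωB97X-D/def2-SVP, 11.9 kcal/mol at ωB97X-D/def2-TZVP and 9.4 kcal/mol at ωB97M-V/def2-TZVP.

I take the shifts one at a time. In electronic energy in the gas phase, the change from B3LYP-D3(BJ)/def2-SVP to M06-2X/def2-TZVP//B3LYP-D3(BJ)/def2-SVP lowers the barrier, counted from the reactant at its lowest located minimum, by 2.1 kcal/mol. In electronic energy in the gas phase, the change from B3LYP-D3(BJ)/def2-SVP to ωB97X-D/def2-SVP//B3LYP-D3(BJ)/def2-SVP moves the barrier, counted from the reactant at its lowest located minimum, by 0.1 kcal/mol, which counts as about the same. In electronic energy in the gas phase, the change from B3LYP-D3(BJ)/def2-SVP to ωB97X-D/def2-TZVP//B3LYP-D3(BJ)/def2-SVP moves the barrier, counted from the reactant at its lowest located minimum, by 0.8 kcal/mol, which counts as about the same.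

The saddle point is done. Where does the step lead?

The path has a reaction energy in electronic energy between the minima at the two ends of the path at B3LYP-D3(BJ)/def2-SVP in the gas phase that comes to -17.2 kcal/mol.

It also has a reaction energy in electronic energy between the minima at the two ends of the path at ωB97M-V/def2-TZVP//B3LYP-D3(BJ)/def2-SVP in the gas phase that comes to -16.2 kcal/mol.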